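A: Begin at the reactant end of the path, with the left side of this reaction: `O=[C:7]([N:8]=[N+:6]=[N-:3])[c:2]1ccccc1C(F)F>>[N:3]#[N:6].O=[C:7]=[N:8][c:2]1ccccc1C(F)F`. The plain reactant is `[N-]=[N+]=NC(=O)c1ccccc1C(F)F`.

B: What is bonded to what on that side?

A: C7 carries the carbonyl oxygen and has two further neighbours, the ring carbon C2 and the nitrogen N8. From N8 runs the chain of three nitrogens, N8, N6, N3. The six-membered ring carries a difluoromethyl group on the carbon next to C2.

B: And on the right side?

A: Two molecules stand there. One is `[N:3]#[N:6]`, made of N6 and N3. The other is `O=[C:7]=[N:8][c:2]1ccccc1C(F)F`, in which N8 sits on C2 and C7 sits on N8, with the carbonyl oxygen still on C7.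

B: Then which bonds have to change?

A: C2-N8 forms. C2-C7 breaks. N8-N6 breaks. C7-N8 rises to a double bond, and N6-N3 rises to a triple bond.

A: The step drawn here, read from left to right, is a Curtius rearrangement.

B: So the ring carbon C2 trades a carbon neighbour for a nitrogen one, and N8 trades N6 for C2. What remains open? Where does the transition state lie, how high is it, and do these bonds change together or one after the other?

A: Follow the path and those can be taken in turn. Energies are given in electronic energy at B3LYP-D3(BJ)/def2-SVP in the gas phase, unless something else is named, and a barrier is counted from the minimum at the reactant end of the path. Bond orders are Wiberg bond orders in the IAO basis.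

B: Which distances should I watch at the start of the stretch?

A: Watch C2-N8, C2-C7 and N8-N6, the three bonds that form or break. In the calculation, at 1% of the stretch of the path in which the bonds change the electronic energy at B3LYP-D3(BJ)/def2-SVP in the gas phase is 13.3 kcal/mol above the minimum at the reactant end of the path, with C2-N8 at 2.36 Å (bond order 0.02), C2-C7 at 1.52 Å (0.94), N8-N6 at 1.36 Å (1.30).

B: How high is the climb from the reactant end?

A: The calculation finds a barrier in electronic energy above the minimum at the reactant end of the path at B3LYP-D3(BJ)/def2-SVP in the gas phase that comes to 37.3 kcal/mol. Beside it stands a barrier in electronic energy above the minimum at the reactant end of the path at ωB97M-V/def2-TZVP//B3LYP-D3(BJ)/def2-SVP in the gas phase that comes to 28.8 kcal/mol.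

B: And where on the path does that top lie?

A: The transition state lies at 22% of the stretch of the path in which the bonds change, and judged by how far the bond changes have come, the transition state is early.

B: Which distances mark that place?

A: Look at the same three bonds again. In the optimised structure, at 22% of the stretch of the path in which the bonds change the electronic energy at B3LYP-D3(BJ)/def2-SVP in the gas phase is 37.3 kcal/mol above the minimum at the reactant end of the path, with C2-N8 at 2.12 Å (bond order 0.19), C2-C7 at 1.57 Å (0.79), N8-N6 at 1.77 Å (0.51).

B: Do the three bonds move as one, or one after the other?

A: Along the path N8-N6 changes before C2-N8, and along the path C2-C7 lags behind N8-N6.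

B: Where does each reach the midpoint of its change?

A: N8-N6 reaches half of its change at 16% of the stretch of the path in which the bonds change. At C2, C2-N8 reaches half of its change at 43% of that stretch, and C2-C7 reaches half of its change at 43% of that stretch.

B: What is there to see toward the close of the stretch?

A: The three bonds once more tell it. Along the computed path, at 98% of the stretch of the path in which the bonds change the electronic energy at B3LYP-D3(BJ)/def2-SVP in the gas phase is 34.9 kcal/mol below the minimum at the reactant end of the path, with C2-N8 at 1.43 Å (bond order 0.96), C2-C7 at 2.14 Å (0.05), N8-N6 at 2.72 Å (0.01). At 98% of that stretch the path is not yet at its end: the energy there lies 15.2 kcal/mol above the minimum at the product end of the path. The step as a whole has a -50.1 kcal/mol reaction energy in electronic energy between the minima at the two ends of the path at B3LYP-D3(BJ)/def2-SVP in the gas phase. On the same geometries the more reliable ωB97M-V/def2-TZVP gives this step a reaction energy of -57.6 kcal/mol.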